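The forecaster thought at once of a shift of an acyl carbon from one end of a three-carbon unit to the other. The structures as drawn allow that reading. In the reactant `N[C:6]1([CH:4]=[C:3]=[O:2])NN[C:9]1=O` the carbonyl carbon C9 is bonded to C6, a saturated ring carbon that also carries an amino group, a ring nitrogen and the side chain that begins at C4. That side chain ends in the cumulated unit of C4, C3 and O2. In the product `N[c:6]1[nH][nH][c:9](=O)[c:3](=[O:2])[cH:4]1` the carbon C9 is attached to C3, and C3 and C4 have become ring members. C9-C3 forms and C9-C6 breaks, while C6 and C4 stay linked throughout.

The forecaster reasoned that the two nitrogen atoms on C6 would spread out whatever electron deficiency develops there as C9 departs. It thought of C3 as the electrophilic site of the side chain, a place where the migrating carbon could be delivered through one cyclic arrangement with C9 bridging C6 and C3 across C4. The forecaster expected the step to release a good deal of energy, and it argued that such help at both ends should keep the barrier below that of an unassisted shift of this kind. The barrier should still be felt, in the forecaster's view, since the bridging geometry would have to be reached and the cumulated unit would have to bend. For the saddle point the forecaster pictured two partial bonds of like length, with the forming bond expected to be the somewhat longer one. From a migration that it thought roughly synchronous, the forecaster concluded that the transition state would be central.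

The geometry comes before the energies. At the saddle point the reacting atoms C9, C6, C4 and C3 form a ring of four atoms, and the optimised structure has a single imaginary frequency of 497i cm-1. The bond to be made is a matter of distance between the migrating carbon and its destination, and the calculation places C9-C3 at 2.28 Å at the transition state, against C9-C3 at 1.54 Å at the product end of the path. The blind forecast of 2.10 Å for C9-C3 at the transition state was 0.18 Å too short. The bond to be given up starts with C9-C6 at 1.57 Å at the reactant end of the path, and the saddle point shows C9-C6 at 2.19 Å at the transition state. For this second distance, the forecast of 1.95 Å for C9-C6 was 0.24 Å too short.

How far each bond has come is a question for the bond orders, and a word on definitions is due: the bond orders are of Wiberg's kind, in the IAO basis and the charges are IAO charges, at B3LYP-D3(BJ)/def2-SVP. On that footing, C9-C3 stands at 27% of its change in bond order at the transition state, and C9-C6 stands at 67% of its change in bond order. By this measure the breaking bond runs ahead of the forming one, so the migration is less synchronous than the forecaster thought. The remaining atoms of the reacting ring take part as well, the computed structure showing a C3-C4 bond order of 1.51 and a C6-C4 bond order of 1.10. The average settles where the saddle point lies on the way from reactant to product: on average the two forming and breaking bonds stand at 47% of their change in bond order. Regarding position, then, the blind forecast that the transition state would be central holds: the saddle point is central.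

The charge on the migrating carbon can be followed over the same stretch of the path, with 0.39 e on C9 at the reactant end of the path and 0.22 e on C9 at the transition state.

There remain the energies, and their convention has to be fixed beforehand: unless something else is named, an energy here is an electronic energy at M06-2X/def2-TZVP on geometries from B3LYP-D3(BJ)/def2-SVP in the gas phase, and a barrier is counted from the minimum at the reactant end of the path. Across the whole step the computed path has a reaction energy in electronic energy between the minima at the two ends of the path at M06-2X/def2-TZVP//B3LYP-D3(BJ)/def2-SVP in the gas phase that comes to -33.6 kcal/mol. The height of the saddle point was evaluated with three functionals on one set of geometries, and the barrier in electronic energy above the minimum at the reactant end of the path in the gas phase, always with the saddle point and the minima on both sides as optimised at B3LYP-D3(BJ)/def2-SVP, comes to 29.6 kcal/mol at B3LYP-D3(BJ)/def2-SVP, 37.8 kcal/mol at ωB97M-V/def2-TZVP and 37.7 kcal/mol at M06-2X/def2-TZVP. On the height of that climb, the blind forecast of 22.0 kcal/mol for the barrier in electronic energy above the minimum at the reactant end of the path at M06-2X/def2-TZVP//B3LYP-D3(BJ)/def2-SVP in the gas phase was 15.7 kcal/mol too low.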